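Look at the groups sitting on the reacting atoms, all of them readable from the drawing: `CC/[CH:2]=[N+:4](/C)[CH2-:6].C[C:9]#[C:5]Br>>CC[C@H:2]1[N:4](C)[CH2:6][C:9](C)=[C:5]1Br`. As drawn, from left to right, this step is a 1,3-dipolar cycloaddition of an azomethine ylide to an alkyne. What do you have on the left? One molecule is a chain of three atoms, C2, N4 and C6, with a formal plus charge on N4 and a formal minus charge on C6. C2 carries an ethyl group and one hydrogen and is double-bonded to N4, which bears a methyl group; C6 is a methylene end. The other molecule is an alkyne: C5 and C9 share a triple bond, C5 bears a bromine atom and C9 a methyl group. And on the right? You see one neutral molecule, a ring of five atoms with one nitrogen in it. Which bonds are new? You can read off two: C2-C5 forms, and C6-C9 forms. Which are gone? No drawn bond breaks. C2-N4 drops to a single bond. C5-C9, a triple bond on the left, is a double bond on the right. What has become of the formal charges on N4 and C6? The product is drawn without them. C2 is a stereocentre on the right, drawn in one configuration. For both reaction energies the reactant side's energy is taken off the product side's: a difference between the separate, relaxed molecules of the two sides; everything here is at B3LYP-D3(BJ)/def2-SVP in the gas phase, the geometries and harmonic frequencies too; in this class two molecules become one. This step's reaction energy: -91.9 kcal/mol in electronic energy, -86.8 kcal/mol with zero-point energy; the correction is +5.1 kcal/mol. Zero-point energy is what vibrations hold even at absolute zero; where two molecules join, part of their translation and rotation turns into new vibrations, which add to the product side's zero-point energy. Over 22,029 computed steps of every class in which two molecules become one (up to 28 non-hydrogen atoms), the middle one of the corrections is +4.5 kcal/mol; four in five stay between +3.4 kcal/mol and +5.6 kcal/mol; for a step whose class is not counted, that gives: electronic reaction energy plus 4.5 kcal/mol, margin 1.1 kcal/mol. That margin comes from the classes counted, most of them cycloadditions, and holds less often outside them. Among 482 counted steps of this class the median correction is +4.8 kcal/mol; +4.2 kcal/mol to +5.8 kcal/mol holds four in five; this step's own correction lies inside that range. The finer rule puts the reaction energy with zero-point energy of a further step of the class at its electronic reaction energy plus 4.8 kcal/mol, margin 1.0 kcal/mol, as far as that range reaches from the median; both margins are on the correction between the two kinds of energy, neither on the level's own error. On this step, by the count of molecules alone, -91.9 kcal/mol plus 4.5 kcal/mol gives -87.4 kcal/mol, 0.6 kcal/mol from the computed -86.8 kcal/mol: inside the count's margin of 1.1 kcal/mol. Worked with the class's median, -91.9 kcal/mol plus 4.8 kcal/mol comes to -87.1 kcal/mol, 0.3 kcal/mol from the computed -86.8 kcal/mol, inside the class's margin of 1.0 kcal/mol; on this step the class's rule is the closer of the two.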